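`C[Si-:8](C)[S@@H+:5]C>>C[SiH:8](C)[S:5]C`

`CC(C)(C)[S@@H+:5][Si-:8](C)C>>CC(C)(C)[S:5][SiH:8](C)C`

One class holds both reactions shown: taken from left to right as drawn, either one is a shift of a hydrogen from sulfur to silicon in the Lewis adduct of a silylene with a single thiol molecule, the second half of the insertion into the S-H bond, computed in the gas phase.

In both the methyl member and the tert-butyl member, Si8 carries two methyl groups and is joined to S5 on both sides of the reaction. The left-hand side of each reaction is the adduct, with H5 on S5, a formal positive charge on S5 and a formal negative charge on Si8. The right-hand side of each is a neutral molecule, with the former H5 on Si8 and no formal charges. The Si8-H5 bond is new on the right-hand side, and the S5-H5 bond is gone. The one group that differs between the members is the group on S5: a methyl group in the methyl member, a tert-butyl group in the tert-butyl member. On both sides of each reaction this group stands directly on S5, an atom whose bonds change, and next to Si8, the other such atom.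

Two reaction energies within 1.0 kcal/mol of each other are too close to call; otherwise the more negative one is named as the lower; a reaction energy is, for both members, the difference between the reactant and the product, each at its lowest located minimum, left-hand side subtracted from right-hand side; the level B3LYP-D3(BJ)/def2-SVP and electronic energy are common to the four reaction energies; the structures of reactants and products were optimised once, in the gas phase, and both media use them.

Taken in the gas phase, the reaction energy is -52.5 kcal/mol in the methyl member's case and -50.2 kcal/mol in the tert-butyl member's; the methyl member's reaction energy is the lower of the two, by 2.3 kcal/mol.

In a conductor-like polarizable continuum model of acetonitrile, -49.0 kcal/mol is computed as the reaction energy of the methyl member, -47.3 kcal/mol as that of the tert-butyl member; the two differ by 1.7 kcal/mol, with the methyl member the lower.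

Subtracting the methyl member's reaction energy from the tert-butyl member's gives the energy of a formal exchange: the tert-butyl member's reaction forwards, the methyl member's backwards.

Between the gas phase and the conductor-like model of acetonitrile the shifts in reaction energy are +3.5 kcal/mol for the methyl member, +2.9 kcal/mol for the tert-butyl member; the difference was +2.3 kcal/mol and becomes +1.7 kcal/mol: a change of 0.6 kcal/mol.

From 117 reactions of this class 123 pairs were formed and counted: one reaction energy shifts by 4.3 kcal/mol and a pair's difference by 0.5 kcal/mol (median sizes); in eight pairs out of ten the difference changes by 0.9 kcal/mol at most; ranking is possible in the gas phase for 60 pairs: in the conductor-like model of acetonitrile the ranking comes out the same in 38, opposite in none, too close to call in 22; this pair is one of the pairs counted for the class.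

Given a further pair from this class, carry the difference in the gas phase over unchanged; eight times out of ten the difference in the conductor-like model of acetonitrile lies within 0.9 kcal/mol of that; the lower member stays the lower in 38 of 60 pairs that can be ranked; a difference changes by 0.5 kcal/mol in the median, a reaction energy on its own shifts by 4.3 kcal/mol: at least twice as much; the counts compare one setting with the other and give no verdict on the continuum model.

Carried over unchanged, this pair's difference would be off by 0.6 kcal/mol, within the 0.9 kcal/mol allowed; and the methyl member keeps the lower reaction energy from the gas phase to the conductor-like model of acetonitrile.

How often such an estimate holds was counted on some computed cases of the class; for further cases it may hold less often.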